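In the step `C/[C:1](=[CH:2]/[C:5](c1ccc([N+](=O)[O-])cc1)=[O:7])[O:9][SiH3:3]>>C[C:1](/[CH:2]=[C:5](/c1ccc([N+](=O)[O-])cc1)[O:7][SiH3:3])=[O:9]`, which bonds change between which labelled atoms, and what barrier belongs to that change? In the reactant `C/[C:1](=[CH:2]/[C:5](=[O:7])c1ccc([N+](=O)[O-])cc1)[O:9][SiH3:3]`, C1 carries a methyl group and O9, and O9 carries the silyl group through Si3, whose three other substituents are hydrogens. C1 is double-bonded to C2, which bears one hydrogen. C2 is joined to C5, a carbonyl carbon that bears the double-bonded O7 and a para-nitrophenyl group. The step drawn here, read from left to right, is a 1,5-shift of a silyl group between the two oxygens of a silyl enol ether of a 1,3-dicarbonyl compound.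

The reacting atoms make up the chain O9, C1, C2, C5, O7, with Si3 bonded to O9 at one end and O7 free of silicon at the other. As drawn, O9 and C5 stand on the same side of the double bond between C1 and C2. Two bonds to silicon take part: O7-Si3 forms and O9-Si3 breaks. Along the chain, the bonds change in the same step. C5-C2 rises to a double bond and C1-O9 rises to a double bond. O7-C5 drops to a single bond and C2-C1 drops to a single bond. The methyl group, the hydrogen on C2 and the para-nitrophenyl group keep their places. In the product `C[C:1](=[O:9])/[CH:2]=[C:5](\[O:7][SiH3:3])c1ccc([N+](=O)[O-])cc1`, C1 is now a ketone carbon bearing O9, and the silyl group sits on O7. C5 now bears that silylated oxygen and the double bond to C2, and O7 and C1 stand on the same side of this new double bond.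

Gas phase, electronic energies, barriers from the reactant at its lowest located minimum; the geometries come from B3LYP-D3(BJ)/def2-SVP. 5.5 kcal/mol at M06-2X/def2-TZVP, 4.9 kcal/mol at ωB97M-V/def2-TZVP: this step's barrier moves by -0.6 kcal/mol between the two. In its class, 96 steps computed alike, the same change comes to -1.3 kcal/mol in the median and to between -1.8 kcal/mol and -0.6 kcal/mol in eight of ten: this step lies at the upper edge of that span. In eight of ten or more of these steps the class's median, added to the barrier at M06-2X/def2-TZVP, gave the barrier at ωB97M-V/def2-TZVP to within 0.7 kcal/mol: on a next step of the class computed alike allow for that much. On this step itself 5.5 kcal/mol with the median added gives 4.2 kcal/mol, 0.7 kcal/mol from the 4.9 kcal/mol at ωB97M-V/def2-TZVP: within that allowance; with nothing added the two barriers lie 0.6 kcal/mol apart; this step is one of the 96 steps counted.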